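`COC(=O)[C:8]1=[C:3](c2ccc(Cl)cc2)[CH2:4][C:7](=O)[O:5][CH2:9]1`

C4-C7 and C9-O5 are the two bonds that break in `COC(=O)[C:8]1=[C:3](c2ccc(Cl)cc2)[CH2:4][C:7](=O)[O:5][CH2:9]1>>COC(=O)[C:8]([C:3](c1ccc(Cl)cc1)=[CH2:4])=[CH2:9].O=[C:7]=[O:5]`, and no pair of unbonded atoms gets joined. As drawn, from left to right, this step is a retro-hetero-Diels-Alder loss of carbon dioxide from a 3,6-dihydro-2-pyranone to a diene. The reactant is a six-membered ring of five carbons and one oxygen; going round by label, it runs C8, C3, C4, C7, O5, C9. C7 is the carbonyl carbon of the ring: it holds an exocyclic oxygen by a double bond, O5 by a single bond, and C4 as its carbon neighbour. O5 links C7 to C9. C4 and C9 are methylene carbons, each with two hydrogens. C3 and C8 share the one carbon-carbon double bond of the ring; C3 bears a para-chlorophenyl group, and C8 bears a methyl ester group through the ester's carbonyl carbon. Breaking C4-C7 and C9-O5 opens the ring at two places and releases C7, O5 and the exocyclic oxygen as one molecule, carbon dioxide, in which O5-C7 rises to a double bond. The remaining four carbons form an open chain, running C4, C3, C8, C9. In that chain C4-C3 rises to a double bond, C8-C9 rises to a double bond, and C3-C8 drops to a single bond. The reactant and both products are neutral, with no formal charge on any atom. Nothing was optimised in a solvent model: the gas-phase geometries are kept, and the energy in such a model is computed on them as they are; one level serves throughout, B3LYP-D3(BJ)/def2-SVP, and the energies are electronic; each barrier stands above the reactant at its lowest located minimum. The barrier of this step is 38.7 kcal/mol in the gas phase, 38.1 kcal/mol in a conductor-like polarizable continuum model of toluene: a change of -0.6 kcal/mol. Among the steps counted for the class, 493 in all, the shift of the barrier has -1.2 kcal/mol as its median and -2.2 kcal/mol to -0.4 kcal/mol as the span of eight in ten; this step belongs to those counted and lies within that span. When a further step of the class is taken up, the estimate of the barrier in the conductor-like model of toluene is the value in the gas phase less 1.2 kcal/mol, the margin being 1.0 kcal/mol (so far does the span reach from its median); the margin takes up the spread of the shift: how near a continuum model comes to a real solvent is another matter; more than half of the median shift is margin here (1.0 kcal/mol of 1.2 kcal/mol): the direction carries to a further step, the size much less so. On the present step 38.7 kcal/mol less 1.2 kcal/mol comes out at 37.5 kcal/mol, beside 38.1 kcal/mol computed in the conductor-like model of toluene; the two lie 0.6 kcal/mol apart, inside the margin; the barrier in the gas phase, left as it is, lies just as far from the value computed in the conductor-like model of toluene, 0.6 kcal/mol.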